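`C1CC1[C:4]#[N+:9][O-:3].CN(C)/[CH:7]=[CH:1]/C#N`

The ring in which the bonds change holds five atoms: C4, N9 and O3 from one molecule, C7 and C1 from the other. The whole reaction is `C1CC1[C:4]#[N+:9][O-:3].CN(C)/[CH:7]=[CH:1]/C#N>>CN(C)[C@@H:7]1[C:4](C2CC2)=[N:9][O:3][C@H:1]1C#N`. The three-atom partner is `C1CC1[C:4]#[N+:9][O-:3]`. In it C4 is joined to N9 by a triple bond, N9 bears a formal positive charge, and O3, attached to N9, bears a formal negative charge. A cyclopropyl group is attached to C4 and is the only substituent on this chain. The other partner is `CN(C)/[CH:7]=[CH:1]/C#N`, with a carbon-carbon double bond between C7 and C1. C7 carries a dimethylamino group and one hydrogen, C1 carries a cyano group and one hydrogen, and the two groups are drawn trans across the double bond.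

Two bonds form in this step. C4-C7 forms at the carbon end of the chain and O3-C1 forms at its oxygen end, so the chain and the double bond close into one ring. In the same step C7-C1 drops to a single bond. C4-N9, a triple bond in the reactant, is a double bond in the product. O3 stays bonded to N9, and the product carries no formal charges.

The product, `CN(C)[C@@H:7]1[C:4](C2CC2)=[N:9][O:3][C@H:1]1C#N`, is an isoxazoline, with its ring oxygen and ring nitrogen adjacent. The cyclopropyl group stays on C4, now a ring carbon bonded to N9 and C7. The dimethylamino group stays on C7, a ring carbon bonded to C4 and C1. The cyano group stays on C1, a ring carbon bonded to O3 and C7. The dimethylamino and cyano groups therefore stand on neighbouring ring carbons, and the carbon with the cyano group is the one attached to the ring oxygen. C7 and C1 each keep their hydrogen and are both drawn as stereocentres.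

As drawn, this reaction is a 1,3-dipolar cycloaddition of a nitrile oxide to an alkene; a card of that class is counted over 33 such reactions that we have computed ourselves, each with a path that joins its two ends; all of them pair a nitrile oxide with an (E)-1,2-disubstituted alkene, and vary in the group on the nitrile oxide's carbon and in the (E) group on the beta carbon of the unsaturated nitrile. Energies are electronic energies at ωB97M-V/def2-TZVP//B3LYP-D3(BJ)/def2-SVP in the gas phase; a barrier counts from the separated molecules. Eight of ten barriers of the card lie between 10.8 kcal/mol and 21.3 kcal/mol; the median is 14.0 kcal/mol. Tried on its own members, each left out in turn, the median of the others misses the calculated barrier by 4.5 kcal/mol on the mean; 9% of these estimates lie within two kcal/mol. This reaction's own estimate, made without it, is 14.0 kcal/mol. Calculated, the barrier is 21.6 kcal/mol. Among the card's barriers this one lies over the upper end of the span that holds eight of ten. At 7.6 kcal/mol too low, the estimate's miss is larger than the card's mean error of 4.5 kcal/mol. At the saddle point, C4-C7 measures 2.04 Å to 2.20 Å in eight of ten of the card's reactions, 2.14 Å by the card's estimate and 2.03 Å in the calculation; O3-C1 measures 2.25 Å to 2.45 Å in eight of ten of the card's reactions, 2.32 Å by the card's estimate and 2.25 Å in the calculation. As judged by how far its bonds have changed, the saddle point is early.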